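`N#C[c:5]1cccc[c:4]1[NH:6][C:7](=[O:1])[c:2]1cn2cc(-c3ccccn3)ccc2n1`

Around the amide bond, the carbonyl carbon C7 carries O1 and an imidazopyridine ring system, joined through C2, with a pyridine ring hanging from its far end, while the nitrogen N6 carries H6 and a benzene ring, joined through C4, whose neighbouring carbon C5 bears a nitrile. Here is the molecule: `N#C[c:5]1cccc[c:4]1[NH:6][C:7](=[O:1])[c:2]1cn2cc(-c3ccccn3)ccc2n1`. The step is a turn about the carbon-nitrogen bond in an N-aryl amide. The axis is C7-N6, and O1 serves as the landmark for reading the positions of the groups on N6. Both geometries and energies were computed with OrbMol v2, a neural network potential.

The drawing leaves several questions open. Which group on N6 faces O1 before the turn, and which faces it after? At the outset C4 stands on the side of O1, and at the finish H6 does. How do those groups pass each other on the way? At the top both groups on N6 lean toward O1, one on each face of the carbonyl plane. Where do the angles around the axis stand at each point? The dihedral angle O1-C7-N6-H6 reads 72° at the top, against about 170° at the outset and about 10° at the finish. The torsion angle O1-C7-N6-C4 reads -66° at the top, against about -5° at the outset and about -165° at the finish. What becomes of the axis bond itself? C7-N6 runs from 1.38 Å through 1.45 Å at the top to 1.38 Å. Does N6 stay flat throughout? At the top the sum of the three bond angles at N6 comes to about 345°; it is 360° at the outset and 360° at the finish. Does the carbonyl respond? C7-O1 is 1.20 Å at the top, against 1.21 Å at the outset and 1.21 Å at the finish. What of the bond to the imidazopyridine? At the top C7-C2 stands at 1.47 Å; it is 1.49 Å at the outset and 1.49 Å at the finish. Does that ring system hold still? C7-C2 turns as well on the way. How does the benzene ring sit on N6 along the path? At the outset the tilt about C4-N6, counted from flat, is about 5°, at the top about 25°, at the finish about 30°.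

The potential was fitted to ωB97M-V with def2-TZVPD. That leaves the energy profile to read. Barriers count from the starting form, in gas-phase electronic energy. The turn begins with a climb of 12.2 kcal/mol to the saddle point. One starting conformer lies behind the barrier. The end lies 4.5 kcal/mol above the start. The finish then faces a barrier of 7.7 kcal/mol for the way back. Just one of the two ways over the top was followed.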